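Let us put the step on the board: `CCC[C:5]1=[C:6](Cl)[CH2:4][N:2]=[N:8][CH2:1]1>>CCC[C:5]([C:6](Cl)=[CH2:4])=[CH2:1].[N:2]#[N:8]`. We read the left side slowly. The ring has six atoms: C5, C6, C4, N2, N8 and C1. C5 carries the propyl chain and C6 carries the chlorine, and a double bond joins these two ring carbons. C4 and C1 are the two methylene carbons. C4 stands next to the chlorine-bearing C6 and is bonded to N2. C1 stands next to the propyl-bearing C5 and is bonded to N8.

The step drawn here, read from left to right, is a retro-Diels-Alder loss of dinitrogen from a 3,6-dihydropyridazine to a diene.

Now we go through the bonds. C4-N2 breaks, and C1-N8 breaks. C4-C6 rises to a double bond, and C5-C1 rises to a double bond. C6-C5 drops to a single bond. N8-N2 rises to a triple bond.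

The saddle point and the minima on both sides were optimised at B3LYP-D3(BJ)/def2-SVP, and every other level we take up is a single point on those geometries. How high is the barrier at the geometry's own level? How far does the number differ from level to level, and what becomes of the reaction energy?

Before any number, we note that energies are given in electronic energy at B3LYP-D3(BJ)/def2-SVP in the gas phase, unless something else is named, and a barrier is counted from the reactant at its lowest located minimum. For the saddle point, the calculation has a barrier in electronic energy above the reactant at its lowest located minimum at B3LYP-D3(BJ)/def2-SVP in the gas phase that comes to 11.3 kcal/mol. The step as a whole carries a reaction energy of -28.8 kcal/mol in electronic energy between the separate, relaxed molecules of the two sides at B3LYP-D3(BJ)/def2-SVP in the gas phase.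

We keep the functional and change the basis set, which brings us to B3LYP-D3(BJ)/6-31G(d). The saddle point now carries a barrier in electronic energy above the reactant at its lowest located minimum at B3LYP-D3(BJ)/6-31G(d)//B3LYP-D3(BJ)/def2-SVP in the gas phase that comes to 10.5 kcal/mol. For the whole step we write down a reaction energy of -27.6 kcal/mol in electronic energy between the separate, relaxed molecules of the two sides at B3LYP-D3(BJ)/6-31G(d)//B3LYP-D3(BJ)/def2-SVP in the gas phase. Set against B3LYP-D3(BJ)/def2-SVP, B3LYP-D3(BJ)/6-31G(d)//B3LYP-D3(BJ)/def2-SVP moves the barrier, counted from the reactant at its lowest located minimum, by 0.7 kcal/mol, which counts as about the same, both in electronic energy in the gas phase.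

Next on the board comes M06-2X/def2-TZVP. Here we find a barrier in electronic energy above the reactant at its lowest located minimum at M06-2X/def2-TZVP//B3LYP-D3(BJ)/def2-SVP in the gas phase that comes to 13.1 kcal/mol. Beside it we place a reaction energy of -35.6 kcal/mol in electronic energy between the separate, relaxed molecules of the two sides at M06-2X/def2-TZVP//B3LYP-D3(BJ)/def2-SVP in the gas phase. Set against B3LYP-D3(BJ)/def2-SVP, M06-2X/def2-TZVP//B3LYP-D3(BJ)/def2-SVP raises the barrier, counted from the reactant at its lowest located minimum, by 1.9 kcal/mol, both in electronic energy in the gas phase.

We stay with the triple-zeta basis set and move to ωB97M-V/def2-TZVP. The saddle point carries a barrier in electronic energy above the reactant at its lowest located minimum at ωB97M-V/def2-TZVP//B3LYP-D3(BJ)/def2-SVP in the gas phase that comes to 14.0 kcal/mol. The step carries a reaction energy of -34.6 kcal/mol in electronic energy between the separate, relaxed molecules of the two sides at ωB97M-V/def2-TZVP//B3LYP-D3(BJ)/def2-SVP in the gas phase. Set against B3LYP-D3(BJ)/def2-SVP, ωB97M-V/def2-TZVP//B3LYP-D3(BJ)/def2-SVP raises the barrier, counted from the reactant at its lowest located minimum, by 2.8 kcal/mol, both in electronic energy in the gas phase.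

That leaves one functional with two basis sets. We write down a barrier in electronic energy above the reactant at its lowest located minimum at ωB97X-D/def2-SVP//B3LYP-D3(BJ)/def2-SVP in the gas phase that comes to 17.3 kcal/mol. The whole step carries a reaction energy of -26.4 kcal/mol in electronic energy between the separate, relaxed molecules of the two sides at ωB97X-D/def2-SVP//B3LYP-D3(BJ)/def2-SVP in the gas phase. Set against B3LYP-D3(BJ)/def2-SVP, ωB97X-D/def2-SVP//B3LYP-D3(BJ)/def2-SVP raises the barrier, counted from the reactant at its lowest located minimum, by 6.0 kcal/mol, both in electronic energy in the gas phase.

Now the second basis set. The saddle point carries a barrier in electronic energy above the reactant at its lowest located minimum at ωB97X-D/6-311+G(d,p)//B3LYP-D3(BJ)/def2-SVP in the gas phase that comes to 15.4 kcal/mol. For the step we note a reaction energy of -31.2 kcal/mol in electronic energy between the separate, relaxed molecules of the two sides at ωB97X-D/6-311+G(d,p)//B3LYP-D3(BJ)/def2-SVP in the gas phase. Set against B3LYP-D3(BJ)/def2-SVP, ωB97X-D/6-311+G(d,p)//B3LYP-D3(BJ)/def2-SVP raises the barrier, counted from the reactant at its lowest located minimum, by 4.1 kcal/mol, both in electronic energy in the gas phase.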